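Let us put the step on the board and look at it for a while: `C[C:5]1=[C:3](Cc2ccccc2)[C:8](=O)[C:6](=[O:4])[N:7]1C>>C/[C:5]([C:3](Cc1ccccc1)=[C:8]=O)=[N:7]\C.[C-:6]#[O+:4]`.

On seeing these structures the forecaster thought of C6 as a one-atom fragment that would leave with its own oxygen. The step drawn here, read from left to right, is a loss of carbon monoxide from a pyrrole-2,3-dione to an imidoylketene.

We can read the rest off the drawing. The reactant is a five-membered ring. As drawn, N7-C6 and C6-C8 break, and C6 departs with O4 as carbon monoxide. N7-C5 rises to a double bond, C8-C3 rises to a double bond, C6-O4 rises to a triple bond, and C3-C5 drops to a single bond. C8 ends as the ketene carbon, and N7 ends as an imine nitrogen that keeps its methyl group.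

Now let us follow the forecaster through the two breaking bonds. C6-C8 joins two carbonyl carbons. The forecaster reasoned that such a bond would be weakened already by its electron-withdrawing neighbours and would be long at the saddle point. The forecaster expected N7-C6 to cost more because the nitrogen lone pair would have to give up its delocalization into the carbonyl. That bond should be only partly broken and stretched less at the saddle point. The forecaster concluded that one bond well stretched and one partly broken would make the transition state central. For the height of the barrier, the forecaster thought the step would need heating and would stay dormant at room temperature, and it reasoned from there to a number.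

With that on the board, we can turn to the calculation and take the bonds one at a time. Take C6-C8. The optimised reactant has C6-C8 measuring 1.57 Å at the reactant end of the path. The saddle point carries a single imaginary frequency of 207i cm-1 and has C6-C8 measuring 2.36 Å at the transition state. The forecast of 2.10 Å for C6-C8 is 0.26 Å shorter than the calculated value.

Now for the other ring bond. We start from N7-C6 measuring 1.39 Å at the reactant end of the path and arrive at N7-C6 measuring 2.11 Å at the transition state. The forecast of 1.68 Å for N7-C6 is 0.43 Å shorter than the calculated value.

What does the motion across the saddle point look like? In that motion, N7-C6 makes up 41% of the stretching of the two breaking bonds in the imaginary mode, and C6-C8 makes up 59% of the stretching of the two breaking bonds in the imaginary mode.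

Lengths alone leave us short of a description, so we bring in electron counts as well. Here the bond orders are of Wiberg's kind, in the IAO basis and the charges are IAO charges, at B3LYP-D3(BJ)/def2-SVP. On this footing, the bond order of N7-C6 at the transition state, 0.31, is larger than that of C6-C8, 0.19. The bonds around them stand at an N7-C5 bond order of 1.71 at the transition state, a C6-O4 bond order of 2.32 and a C8-C3 bond order of 1.52. The departing carbon goes from C6 with a charge of 0.38 e at the reactant end of the path to C6 with a charge of 0.15 e at the transition state.

Where on the path, then, does the saddle point sit? Along the path the bonds change in one stage. In the calculation, N7-C6 stands at 75% of its change in bond order at the transition state, and C6-C8 stands at 78% of its change in bond order. The blind forecast that the transition state would be central does not hold: the transition state is late.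

That leaves the energies, and we should fix the terms before we write any down. For these, the level is ωB97M-V/def2-TZVP//B3LYP-D3(BJ)/def2-SVP in the gas phase and the energies are given in free energy (harmonic, 1 M), unless something else is named; a barrier is counted from the minimum at the reactant end of the path. For the whole step we have a reaction energy in free energy (harmonic, 1 M) between the minima at the two ends of the path at ωB97M-V/def2-TZVP//B3LYP-D3(BJ)/def2-SVP in the gas phase that comes to 24.9 kcal/mol.

Now the climb itself. Keeping the structures of the saddle point and of the minima on both sides as B3LYP-D3(BJ)/def2-SVP gave them, the barrier in free energy (harmonic, 1 M) above the minimum at the reactant end of the path in the gas phase is 46.0 kcal/mol at B3LYP-D3(BJ)/def2-SVP, 44.7 kcal/mol at M06-2X/6-31G(d), 42.7 kcal/mol at M06-2X/def2-TZVP, 49.2 kcal/mol at PBE0-D3(BJ)/def2-TZVP and 42.9 kcal/mol at ωB97M-V/def2-TZVP. The blind forecast of 32.0 kcal/mol for the barrier in free energy (harmonic, 1 M) above the minimum at the reactant end of the path at ωB97M-V/def2-TZVP//B3LYP-D3(BJ)/def2-SVP in the gas phase lies 10.9 kcal/mol under the calculated value.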